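Let us begin at the left of the board. In `C[CH2:9][S:6][S@:3](c1ccco1)=[O:4]`, C9 carries a methyl group, H9 and a second hydrogen, and it is bonded to S6. S6 is bonded to S3, and S3 bears O4 and a furan ring. O4 stands on S3 and H9 stands on C9, so the hydrogen has to travel from one end of the sulfur-sulfur link to the other.

Written out in full, the step is `C[CH2:9][S:6][S@:3](c1ccco1)=[O:4]>>C[CH:9]=[S:6].c1coc([S:3][OH:4])c1`.

The step drawn here, read from left to right, is a syn elimination of a thiosulfinate over five centres, giving a thiocarbonyl compound and a sulfenic acid.

Now we read the bonds off the drawing. H9-O4 forms. H9-C9 and S6-S3 break. C9-S6 rises to a double bond, and S3-O4 drops to a single bond. At the transition state the reacting atoms form a ring of five atoms.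

How high is that saddle point? Which kind of energy do we mean when we quote its height? And from which minimum do we count?

The setting, unless another is named: electronic energy, ωB97M-V/def2-TZVP//B3LYP-D3(BJ)/def2-SVP, the gas phase, with a barrier measured from the reactant at its lowest located minimum. In the calculation, the step has to cross a 29.5 kcal/mol barrier at ωB97M-V/def2-TZVP//B3LYP-D3(BJ)/def2-SVP in the gas phase, in electronic energy, above the reactant at its lowest located minimum. We write that number at the top of the board.

We now stay with the same saddle point and the same zero, and change only the kind of energy. Zero-point energy is the vibrational energy that a molecule keeps even in its lowest vibrational state. With that term included, we have a 25.7 kcal/mol barrier at ωB97M-V/def2-TZVP//B3LYP-D3(BJ)/def2-SVP in the gas phase, in electronic energy with zero-point energy, above the reactant at its lowest located minimum. Enthalpy is the next line on the board, at a 25.5 kcal/mol barrier at ωB97M-V/def2-TZVP//B3LYP-D3(BJ)/def2-SVP in the gas phase, in enthalpy, above the reactant at its lowest located minimum.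

Free energy comes after that, and its harmonic form stands at a 26.0 kcal/mol barrier at ωB97M-V/def2-TZVP//B3LYP-D3(BJ)/def2-SVP in the gas phase, in free energy (harmonic, 1 atm), above the reactant at its lowest located minimum. With the low modes treated after Grimme, we write down a 26.0 kcal/mol barrier at ωB97M-V/def2-TZVP//B3LYP-D3(BJ)/def2-SVP in the gas phase, in free energy (low modes after Grimme, 1 atm), above the reactant at its lowest located minimum. The standard state is the last thing on our list, and here the computed entry is a 26.0 kcal/mol barrier at ωB97M-V/def2-TZVP//B3LYP-D3(BJ)/def2-SVP in the gas phase, in free energy (low modes after Grimme, 1 M), above the reactant at its lowest located minimum.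

Where does the count start? The left side of the drawing holds a single molecule. Its minimum at the reactant end of the path is a starting point of its own, and from there the calculation has a 29.5 kcal/mol barrier at ωB97M-V/def2-TZVP//B3LYP-D3(BJ)/def2-SVP in the gas phase, in electronic energy, above the minimum at the reactant end of the path.

Last, we turn to where the step leads, the two molecules at the right of the board.

The step has a 12.0 kcal/mol reaction energy at ωB97M-V/def2-TZVP//B3LYP-D3(BJ)/def2-SVP in the gas phase, in electronic energy, between the minima at the two ends of the path.

The path also has a 3.7 kcal/mol reaction energy at B3LYP-D3(BJ)/def2-SVP in the gas phase, in electronic energy, between the minima at the two ends of the path.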